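In `FC(F)(F)[C:3]#[N+:5][O-:1].CN(C)C(=O)[C:9]#[N:2]>>CN(C)C(=O)[c:9]1[o:1][n:5][c:3](C(F)(F)F)[n:2]1` the bonds to be made are C3-N2 and O1-C9, and no bond has to be broken outright. The step drawn here, read from left to right, is a 1,3-dipolar cycloaddition of a nitrile oxide to a nitrile.

One molecule is the nitrile oxide `FC(F)(F)[C:3]#[N+:5][O-:1]`, a chain of three atoms: C3, N5 and O1. C3 carries a trifluoromethyl group and is joined to N5 by a triple bond. N5 bears the formal positive charge. O1 is joined to N5 by a single bond and bears the formal negative charge. The carbon end and the oxygen end of this chain are the two atoms that take on new partners.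

The other molecule is the nitrile `CN(C)C(=O)[C:9]#[N:2]`. Its cyano carbon C9 is triply bonded to N2, and the remaining bond of C9 goes to the carbonyl carbon of a dimethylamide group. N2 is a terminal nitrogen with no substituent. The amide nitrogen carries two methyl groups, and neither the carbonyl group nor the methyl groups appear among the bonds that change.

The partners are paired end to end: C3 takes N2, and O1 takes C9. At the transition state the reacting atoms C3, N5, O1, C9 and N2 form a ring of five atoms. C3-N5 drops to a double bond, and so does N2-C9.

The product `CN(C)C(=O)[c:9]1[o:1][n:5][c:3](C(F)(F)F)[n:2]1` is neutral, with no formal charges left. What is new in it is a ring of five atoms, made up of one oxygen, two nitrogens and two carbons, with the trifluoromethyl group on C3 and the dimethylamide group on C9.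

On geometries from B3LYP-D3(BJ)/def2-SVP throughout: electronic energies in the gas phase, with barriers from the separated molecules. -5.1 kcal/mol: by so much this step's barrier moves from B3LYP/def2-SVP, 13.7 kcal/mol, to B3LYP-D3(BJ)/def2-SVP, 8.6 kcal/mol. The 56 steps of its class computed alike show -4.9 kcal/mol in the median for that change, eight of ten between -5.7 kcal/mol and -4.2 kcal/mol: this step lies inside that span. What to allow for on a next step of this class computed alike: 0.8 kcal/mol around the barrier at B3LYP/def2-SVP with the class's median added, as in eight of ten or more of these steps. For this step the sum is 8.8 kcal/mol and the barrier at B3LYP-D3(BJ)/def2-SVP 8.6 kcal/mol: 0.2 kcal/mol apart, within the allowance; with nothing added the two barriers lie 5.1 kcal/mol apart; this step is one of the 56 steps counted.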